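A phenyl group and a formyl group stand next to the bonds that change in `O=C[C:1]1=[CH:7][C@H:4](c2ccccc2)[N:2]=[N:6][CH2:9]1>>O=C[C:1](/[CH:7]=[CH:4]/c1ccccc1)=[CH2:9].[N:2]#[N:6]`.

As drawn, from left to right, this step is a retro-Diels-Alder loss of dinitrogen from a 3,6-dihydropyridazine to a diene.

Which groups sit where in the reactant `O=C[C:1]1=[CH:7][C@H:4](c2ccccc2)[N:2]=[N:6][CH2:9]1`? C4 carries the phenyl group and one hydrogen, and it is a stereocentre as drawn. C9 is a methylene carbon with two hydrogens. The formyl group stands on C1, which is joined to C9 and doubly bonded to C7, and C7 carries one hydrogen. The six ring atoms run C1, C7, C4, N2, N6, C9, with a double bond between the two nitrogens.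

What are the products? The diene `[CH2:9]=[C:1](C=O)/[CH:7]=[CH:4]/c1ccccc1` is an open chain. C9 is its terminal methylene end, C1 still holds the formyl group, and C4 holds the phenyl group across a double bond drawn trans. The other product is dinitrogen, `N#N`.

Which bonds change? C4-N2 breaks and C9-N6 breaks. N6-N2 rises to a triple bond. C4-C7 rises to a double bond, C1-C9 rises to a double bond, and C7-C1 drops to a single bond.

As its zero a barrier has the reactant at its lowest located minimum; every structure stays as optimised in the gas phase; a solvent model changes the energy alone; all barriers rest on electronic energies from B3LYP-D3(BJ)/def2-SVP.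

The barrier of this step is 5.0 kcal/mol in a conductor-like polarizable continuum model of acetonitrile, 5.6 kcal/mol in the SMD (solvation model based on density) continuum model of acetonitrile, a shift of +0.6 kcal/mol with the change of model.

Across the 345 steps counted in this class, the same change of model shifts the barrier by +0.7 kcal/mol in the median, and by +0.5 kcal/mol to +0.9 kcal/mol in eight of ten; this step, itself counted, lies within that span.

When a further step of the class is taken up, the barrier in the conductor-like model of acetonitrile plus 0.7 kcal/mol serves as the estimate of the one in the SMD model of acetonitrile, plus or minus 0.2 kcal/mol (so far does the span reach from its median); the margin takes up the spread of the shift: how near a continuum model comes to a real solvent is another matter.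

This step's barrier by the rule is 5.0 kcal/mol plus 0.7 kcal/mol, which is 5.7 kcal/mol; the barrier computed in the SMD model of acetonitrile is 5.6 kcal/mol; the two lie 0.1 kcal/mol apart, inside the margin; had nothing been added, 0.6 kcal/mol would lie between the two.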